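`COC(=O)[c:1]1c(=O)o[cH:6][cH:4][cH:5]1.CS[CH:2]=[CH2:3]`

Two bonds have to be made in this step, C1-C3 and C6-C2, and no drawn bond has to be broken: `COC(=O)[c:1]1c(=O)o[cH:6][cH:4][cH:5]1.CS[CH:2]=[CH2:3]>>COC(=O)[C@:1]12C(=O)O[C@H:6]([CH:4]=[CH:5]1)[C@@H:2](SC)[CH2:3]2`. The step drawn here, read from left to right, is a Diels-Alder reaction of a 2-pyrone with an alkene.

The pyrone is `COC(=O)[c:1]1c(=O)o[cH:6][cH:4][cH:5]1`. Its ring has six atoms, one of them oxygen. C1 carries the ester group and is bonded to the lactone carbonyl carbon and to C5. C6 carries a hydrogen and is bonded to the ring oxygen and to C4. C5 and C4 each carry a hydrogen as well, and neither of them gains a bond to the alkene. The alkene is `CS[CH:2]=[CH2:3]`, with the methylthio group on C2 and with C3 as its methylene end. Each end of the alkene has one partner in the ring: C3 is joined to C1, and C2 is joined to C6.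

The drawing also demands changes in the bonds that stay. C5-C4 rises to a double bond, and C1-C5, C4-C6 and C3-C2 each drop to a single bond. The result is `COC(=O)[C@@:1]12[CH:5]=[CH:4][C@@H:6](OC1=O)[C@@H:2](SC)[CH2:3]2`. In this structure C1 and C6 are bridgehead atoms, linked by three bridges of two atoms each: the lactone carbonyl carbon with the ring oxygen, C5 with C4, and C3 with C2. The ester group stays on C1, and the methylthio group stays on C2.

For the path itself, energies are given in electronic energy at B3LYP-D3(BJ)/def2-SVP in the gas phase, unless something else is named, and a barrier is counted from the complex of the two partners. Charges are IAO charges and bond orders are Wiberg bond orders in the IAO basis. Along the path the bonds change in one stage.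

The atoms to watch along the path are C1 and C3 on one side, and C6 and C2 on the other. At 24% of the stretch of the path in which the bonds change the electronic energy at B3LYP-D3(BJ)/def2-SVP in the gas phase is 19.0 kcal/mol above the complex of the two partners, with C1-C3 at 2.42 Å (bond order 0.14), C6-C2 at 2.43 Å (0.14).

Where does the transition state lie? The transition state comes at 49% of the stretch of the path in which the bonds change.

How far have C1-C3 and C6-C2 come there? The two forming bonds have made 43% of their change in bond order at the transition state, on average: by that measure (under 40% early, over 60% late) it is central; where it lies on the way, in per cent of the stretch, is another measure.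

How high is the barrier? The calculation finds a barrier in electronic energy above the complex of the two partners at B3LYP-D3(BJ)/def2-SVP in the gas phase that comes to 26.0 kcal/mol; right beside it stands a barrier in electronic energy above the complex of the two partners at ωB97M-V/def2-TZVP//B3LYP-D3(BJ)/def2-SVP in the gas phase that comes to 28.4 kcal/mol.

The atoms to read once again are C1 and C3, and C6 and C2. At 96% of the stretch of the path in which the bonds change the electronic energy at B3LYP-D3(BJ)/def2-SVP in the gas phase is 3.2 kcal/mol below the complex of the two partners, with C1-C3 at 1.76 Å (bond order 0.85), C6-C2 at 1.64 Å (0.92). The point at 96% of that stretch is not the path's end: its energy stands 11.7 kcal/mol above the minimum at the product end of the path. The calculation gives a reaction energy of -14.9 kcal/mol in electronic energy between the minima at the two ends of the path at B3LYP-D3(BJ)/def2-SVP in the gas phase. This step's reaction energy is better taken from ωB97M-V/def2-TZVP, which on the same geometries gives -22.3 kcal/mol.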